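A: Start with the reactant as drawn, `C[N:3]([CH2:7][CH:8]=[CH2:9])[C:2](C#N)=[CH2:5]`. N3 carries a methyl group, the allyl chain that begins at C7, and the vinyl carbon C2. C2 bears a cyano group and is doubly bonded to the methylene end C5.

B: And the allyl chain runs from C7 through C8 to the terminal methylene C9. Where does it all end up?

A: In `C/[N:3]=[C:2](/C#N)[CH2:5][CH2:9][CH:8]=[CH2:7]`. C5-C9 forms and N3-C7 breaks. C2-N3 rises to a double bond and C7-C8 rises to a double bond. C5-C2 drops to a single bond and C8-C9 drops to a single bond. The reacting atoms make a ring of six atoms at the transition state, in a chair shape.

B: What would somebody say who had only these structures?

A: The forecaster reasoned that the lone pair on N3 pushes electron density toward C5 and makes that carbon nucleophilic. It reasoned that nitrogen could take up positive character as the allyl carbon loosens. The forecaster concluded that C5-C9 would change before N3-C7.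

B: And the height of the climb?

A: The forecaster thought that a rearrangement with nitrogen in the chain should be easier than an all-carbon one. It reasoned that the cyano group on C2 would bring the barrier down further.

B: Did it place the saddle point?

A: The forecaster assumed a strong driving force from the conversion of the enamine into an imine. It expected an early transition state for that reason. The forecaster pictured a single stage through one saddle point.

B: Then let us walk the path. Conventions before any number, please.

A: For the energies, the level is B3LYP-D3(BJ)/def2-SVP in the gas phase and the energies are given in electronic energy, unless something else is named; a barrier is counted from the minimum at the reactant end of the path. For the bonds, the bond orders are of Wiberg's kind, in the IAO basis.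

B: Where do C5 and C9 stand at the start of the stretch, and what holds C7 to N3 there?

A: 2% into the stretch of the path in which the bonds change, the electronic energy at B3LYP-D3(BJ)/def2-SVP in the gas phase stands at 14.9 kcal/mol above the minimum at the reactant end of the path; C5-C9 is 2.66 Å long (bond order 0.06), N3-C7 is 1.51 Å long (0.93).

B: How high is the top?

A: The calculation finds a barrier in electronic energy above the minimum at the reactant end of the path at B3LYP-D3(BJ)/def2-SVP in the gas phase that comes to 34.7 kcal/mol. The second level, on the same geometries, yields a barrier in electronic energy above the minimum at the reactant end of the path at ωB97M-V/def2-TZVP//B3LYP-D3(BJ)/def2-SVP in the gas phase that comes to 37.5 kcal/mol.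

B: So much for the height itself; now set it against what was said beforehand.

A: The blind forecast of 25.0 kcal/mol for the barrier in electronic energy above the minimum at the reactant end of the path at B3LYP-D3(BJ)/def2-SVP in the gas phase lies 9.7 kcal/mol under the calculated value.

B: Where on the path does the top lie?

A: The transition state comes at 51% of the stretch of the path in which the bonds change. On its position, the blind forecast that the transition state would be early does not hold: judged by how far the bond changes have come, the transition state is central.

B: Look at the two sigma bonds at that place. How do they compare?

A: In the computed bond orders, at the transition state, N3-C7 and C5-C9 are about equally far along.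

B: Now the sequence along the whole path.

A: The blind forecast that C5-C9 would change before N3-C7 along the path stays open: the calculation does not settle it.

B: Next I want a point on the product side. What is left between N3 and C7 there, and what has C5-C9 become?

A: 74% into the stretch of the path in which the bonds change, the electronic energy at B3LYP-D3(BJ)/def2-SVP in the gas phase stands at 25.5 kcal/mol above the minimum at the reactant end of the path; C5-C9 is 1.85 Å long (bond order 0.77), N3-C7 is 2.20 Å long (0.19).

B: One matter remains, the shape of the path as a whole.

A: As for that, the blind forecast that the path would run in one stage holds: along the path the bonds change in one stage.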